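Groups first, straight off the drawing: `COC(=O)[N-:9]/[N+:4](C)=[N:7]/C.Cl[C:2]#[CH:6]>>COC(=O)[N:9]1[N:4](C)[N:7](C)[CH:6]=[C:2]1Cl`. In `C/[N:7]=[N+:4](\C)[N-:9]C(=O)OC` three nitrogens make a chain, N9, N4 and N7. N9 is the end with the formal negative charge, and it carries a methoxycarbonyl group, bonded through the carbonyl carbon. N4 is the middle nitrogen, with the formal positive charge and a methyl group. N7 is the other end, with a methyl group of its own and a double bond to N4. In `[CH:6]#[C:2]Cl` the two reacting carbons are the ends of a triple bond: C2 bears chlorine and C6 bears hydrogen.

The step drawn here, read from left to right, is a 1,3-dipolar cycloaddition of an azimine to an alkyne.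

Pairing, as drawn: N7 goes to C6 and N9 goes to C2. The methyl-bearing end of the chain meets the hydrogen-bearing carbon, and the methoxycarbonyl-bearing end meets the chlorine-bearing carbon. Two bonds form, N7-C6 and N9-C2, and no bond breaks outright. N7-N4 drops to a single bond, and C6-C2 drops to a double bond. N4-N9 is drawn as a single bond on both sides of the arrow. At the saddle point, N9, N4, N7, C6 and C2 form a ring of five atoms.

What is new in `COC(=O)[N:9]1[C:2](Cl)=[CH:6][N:7](C)[N:4]1C` is a five-membered ring of three nitrogens and two carbons, with no formal charges as drawn. N9 now bears C2 beside its methoxycarbonyl group, N7 bears C6 beside its methyl group, and the chlorine on C2 and the hydrogen on C6 sit on the ring's double bond.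

In this class two molecules meet at the saddle point; level, geometries and harmonic frequencies: B3LYP-D3(BJ)/def2-SVP, gas phase; both barriers count from the separated molecules. Zero-point energy is what a molecule's vibrations keep at absolute zero; a barrier takes in its change from starting point to saddle point. 7.1 kcal/mol in electronic energy, 7.9 kcal/mol with zero-point energy: a correction of +0.8 kcal/mol. Over 338 counted reactions of the class: a median of +1.0 kcal/mol, +0.7 kcal/mol to +1.3 kcal/mol for four in five. Among these reactions a correction of +1.0 kcal/mol brought the electronic barrier to the one with zero-point energy, within a margin of 0.3 kcal/mol, in at least four cases in five. Here: 8.1 kcal/mol by the sum, 7.9 kcal/mol by the calculation: 0.2 kcal/mol apart, inside the margin.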